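`[CoH:3]<-1(<-[C-]#[O+])(<-[CH2:5]=[CH:4]1Cn1c(=O)c2c(c(-c3cnccc3)n1)cccc2)(<-[C-]#[O+])<-[C-:1]#[O+]`

The organic partner is a terminal alkene, held side-on on cobalt Co3 through C4 and C5 alongside the hydride H3; C4 carries a methylene link to the ring nitrogen of a phthalazinone that bears a pyridine ring. The step, from the cobalt hydride alkene complex to the cobalt alkyl, reads `[CoH:3]<-1(<-[C-]#[O+])(<-[CH2:5]=[CH:4]1Cn1c(=O)c2c(c(-c3cnccc3)n1)cccc2)(<-[C-]#[O+])<-[C-:1]#[O+]>>[Co:3](<-[C-:1]#[O+])(<-[C-]#[O+])([CH2:5][CH2:4]Cn1nc(c2c(c1=O)cccc2)-c1cccnc1)<-[C-]#[O+]`. The step is a hydride shift from cobalt to the inner carbon of a bound alkene. An exam answer starts from what the metal carries. At the start Co3 bears three carbon monoxide ligands, and these carbonyls stay on cobalt through the step. The end drawing is a cobalt alkyl held through C5. C4-H3 forms, and Co3-H3 and Co3-C4 pass into an agostic contact. Though it is not drawn, at the end H3 and C4 are still held by Co3, an agostic contact. The source of energies and coordinates is a neural network potential, OrbMol v2; OrbMol v2 was fitted to ωB97M-V/def2-TZVPD, and a small network taught at that level on like steps corrected energies and geometries alike. One arrangement of the ligands was computed, and no other reactive group of the molecule was examined. All three points were computed with paired spins, as a singlet.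

The forecaster saw the drawing, the kind of step, the method and a note on the starting form, but no number. The forecaster read H3 as sitting opposite the carbon monoxide C1, with the alkene in the equatorial plane and its carbon-carbon axis out of line with Co3-H3. It reasoned that the alkene had to turn a long way, and the framework had to distort, before hydride and alkene could share a plane, and it judged that this cost formed the greater part of the barrier, because hydride transfer on cobalt is intrinsically easy, with a spherical hydrogen orbital and a fairly weak late metal-hydrogen bond. It noted that the hydrogen goes to inner C4, which carries the large heterocyclic substituent, while the metal stays on terminal C5, and it therefore expected little strain at the metal and only a slight hindrance to the approach of H3. It gave the remote pyridine and lactam-like ring a minor electronic role, with a slight polarisation of the alkene by the electron-withdrawing nitrogen of the substituent. It expected an unsaturated alkyl as product, probably stabilised by a beta-agostic contact or a weak contact from the substituent, and reasoned that trading a metal-hydrogen bond and the hold on the alkene for a carbon-hydrogen and a metal-carbon bond was mildly downhill. It pictured the saddle point as early to central and triangular, with Co3-H3 stretched only slightly and the forming bond still long.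

The calculation now answers the forecast, energies first. Gas-phase electronic energy is meant, measured from the starting minimum. The step demands a climb of 6.4 kcal/mol to the saddle point. One starting conformer stands behind the barrier. The step ends 3.9 kcal/mol below its start, and the end minimum faces a return barrier of 10.3 kcal/mol. The electronic energies contain no zero-point energy, and a hydrogen moves in this step. On the energies the verdict is direct: the forecast of 9.0 kcal/mol for the barrier lay 2.6 kcal/mol too high, and the guess of -6.0 kcal/mol for the end minus the start was 2.1 kcal/mol too low.

The geometry comes next, and the moving hydrogen leads it. C4-H3 is 1.66 Å at the transition state and 1.16 Å at the end. At the saddle point Co3-H3 comes to 1.49 Å; it is 1.47 Å at the start and 1.76 Å at the end. Co3-C4 runs from 2.10 Å at the start to 2.12 Å in the transition structure and to 2.23 Å at the end. At the saddle point C4-C5 measures 1.40 Å; it is 1.39 Å at the start and 1.50 Å at the end. Co3-C5 moves from 2.05 Å at the transition state to 1.96 Å at the end. Co3-C1 is 1.82 Å at the start, 1.79 Å in the transition state and 1.76 Å at the end. The angle C5-Co3-H3 is 85° in the transition state. At the start the alkene lies across the line from Co3 to H3, and at the transition state it is still partly turned. At the start C1 stands opposite H3 on Co3, and at the end it stands beside H3. For C4-H3 at the transition state the guess was 1.62 Å, 0.04 Å too short, and the guess for Co3-H3 at the transition state, 1.52 Å, lay 0.03 Å too long. Which carbon ends on cobalt was set by the drawing and not found by the calculation.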